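The step as drawn is `Clc1cccc([N:8]=[N+:6]=[N-:5])c1.C/[CH:9]=[CH:2]\[N+](=O)[O-]>>C[C@@H:9]1[N:5]=[N:6][N:8](c2cccc(Cl)c2)[C@@H:2]1[N+](=O)[O-]`. In the azide, N8 carries the chlorophenyl ring, with the chlorine meta to the azide group, while the terminal nitrogen N5 carries no substituent. On the alkene, C2 bears the nitro group and C9 bears the methyl group.

Which atoms end up joined? Two bonds form, N8-C2 and N5-C9, so the nitrogen with the ring meets the carbon with the nitro group, and the terminal nitrogen meets the carbon with the methyl group. The product is a five-membered ring of C9, N5, N6, N8 and C2. C2-C9 drops to a single bond, and so does N8-N6. As drawn, from left to right, this step is a 1,3-dipolar cycloaddition of an azide to an alkene.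

Where does the calculation stand? The saddle point and the minima on both sides were optimised at B3LYP-D3(BJ)/def2-SVP in the gas phase, and at the saddle point the reacting atoms form a ring of five atoms. Every other level here is a single point on those geometries.

How high is the barrier at the level of the geometry? Unless something else is named, barriers are counted from the separated molecules and given in electronic energy, in the gas phase, at B3LYP-D3(BJ)/def2-SVP. The calculation finds a barrier of 12.4 kcal/mol at B3LYP-D3(BJ)/def2-SVP in the gas phase, in electronic energy, above the separated molecules.

What do the single points give for that barrier? Take the basis set first: a single point in a different basis set comes to a barrier of 10.8 kcal/mol at B3LYP-D3(BJ)/6-31G(d)//B3LYP-D3(BJ)/def2-SVP in the gas phase, in electronic energy, above the separated molecules. A different functional in the basis set of the geometry comes to a barrier of 12.1 kcal/mol at PBE0-D3(BJ)/def2-SVP//B3LYP-D3(BJ)/def2-SVP in the gas phase, in electronic energy, above the separated molecules. That same functional in a third basis set comes to a barrier of 15.7 kcal/mol at PBE0-D3(BJ)/def2-TZVP//B3LYP-D3(BJ)/def2-SVP in the gas phase, in electronic energy, above the separated molecules.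

And what of the energy between the two sides of the step? The level of the geometry has a -29.7 kcal/mol reaction energy at B3LYP-D3(BJ)/def2-SVP in the gas phase, in electronic energy, between the separate, relaxed molecules of the two sides. The single point in the different basis set has a -30.5 kcal/mol reaction energy at B3LYP-D3(BJ)/6-31G(d)//B3LYP-D3(BJ)/def2-SVP in the gas phase, in electronic energy, between the separate, relaxed molecules of the two sides. The different functional brings a -37.2 kcal/mol reaction energy at PBE0-D3(BJ)/def2-SVP//B3LYP-D3(BJ)/def2-SVP in the gas phase, in electronic energy, between the separate, relaxed molecules of the two sides. With the third basis set, the entry is a -32.1 kcal/mol reaction energy at PBE0-D3(BJ)/def2-TZVP//B3LYP-D3(BJ)/def2-SVP in the gas phase, in electronic energy, between the separate, relaxed molecules of the two sides.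

How far does each single-point barrier stand from the barrier at the level of the geometry? For the change of basis set, set against B3LYP-D3(BJ)/def2-SVP, B3LYP-D3(BJ)/6-31G(d)//B3LYP-D3(BJ)/def2-SVP lowers the barrier, counted from the separated molecules, by 1.6 kcal/mol; both barriers are in electronic energy in the gas phase. For the change of functional, set against B3LYP-D3(BJ)/def2-SVP, PBE0-D3(BJ)/def2-SVP//B3LYP-D3(BJ)/def2-SVP moves the barrier, counted from the separated molecules, by 0.3 kcal/mol: the two values count as about the same; both barriers are in electronic energy in the gas phase. Then, for the third basis set, set against B3LYP-D3(BJ)/def2-SVP, PBE0-D3(BJ)/def2-TZVP//B3LYP-D3(BJ)/def2-SVP raises the barrier, counted from the separated molecules, by 3.3 kcal/mol; both barriers are in electronic energy in the gas phase.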